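`COc1ccccc1[C:6]1=[CH:1][CH2:5][O:8][S@@:4](=O)[CH2:7]1`

The ring of atoms in which the bonds change runs C6, C1, C5, O8, S4, C7 and closes back on C6 in the reaction `COc1ccccc1[C:6]1=[CH:1][CH2:5][O:8][S@@:4](=O)[CH2:7]1>>COc1ccccc1[C:6]([CH:1]=[CH2:5])=[CH2:7].O=[S:4]=[O:8]`. As drawn, from left to right, this step is a retro-hetero-Diels-Alder loss of sulfur dioxide from a sultine to a diene. The reactant `COc1ccccc1[C:6]1=[CH:1][CH2:5][O:8][S@@:4](=O)[CH2:7]1` is a six-membered ring of four carbons, one oxygen and one sulfur. C6 and C1 share the ring's carbon-carbon double bond. C1 bears one hydrogen, and C5 and C7 are both methylene groups. C6 also carries an ortho-methoxyphenyl group, with the methoxy group on the aryl carbon next to the one bonded to C6. O8 links C5 to S4, whereas C7 is bonded to S4 directly. S4 is a stereocentre as drawn, with O8, C7 and a doubly bonded oxygen as its three substituents. Two bonds break: C7-S4 and C5-O8. C6-C1 drops to a single bond. C7-C6 rises to a double bond, C1-C5 rises to a double bond, and O8-S4 rises to a double bond. At the transition state the reacting atoms form a ring of six atoms, and its shape is exo. What is new on the carbon side is the open-chain diene `[CH2:5]=[CH:1][C:6](=[CH2:7])c1ccccc1OC`, with methylene ends at C7 and C5 and the aryl group on C6. What is new on the other side is sulfur dioxide `O=[S:4]=[O:8]`, in which S4 now bears two doubly bonded oxygens and no carbon. B3LYP-D3(BJ)/def2-SVP for energies, geometries and harmonic frequencies alike, an ideal gas at 298.15 K and 1 atm; in this class one molecule passes through the saddle point, and barriers count from the reactant at its lowest located minimum. A Gibbs free energy of activation adds to the electronic barrier the changes in zero-point energy, thermal enthalpy and, times minus the temperature, entropy. In electronic energy the barrier is 20.9 kcal/mol, in free energy 18.9 kcal/mol: this step's correction comes to -2.0 kcal/mol. A lone molecule gives up neither its translation nor much of its rotation on the way up, so the entropy term stays small: -0.4 kcal/mol. Among 324 steps of this class the correction runs from -2.3 kcal/mol to -1.2 kcal/mol in four cases of five, with -1.9 kcal/mol as its median; the step told here lies inside that range. With only the electronic barrier of a further step in hand: take off 1.9 kcal/mol, keep 0.7 kcal/mol as margin; at least four of five counted steps lay inside. For this step the median correction gives 19.0 kcal/mol, the computed barrier 18.9 kcal/mol: a gap of 0.1 kcal/mol, inside the margin.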